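The forecaster could see the two drawn reactants, the drawn product, the bonds that change and the s-cis shape of the path; it could see no energy, no distance and no bond order. The structures are these: partner A is `[O-:5][N+:7]#[C:2]Br`, which bears C2, O5 and N7, and partner B is `O=C/[CH:8]=[CH:9]/c1ccco1`, which bears C8 and C9. In partner A a bromine sits on C2, which is joined to N7, and N7 bears the formally negative O5. In partner B the alkene carbon C8 carries the aldehyde group and C9 carries the furyl ring. The product `O=C[C@@H:8]1[O:5][N:7]=[C:2](Br)[C@H:9]1c1ccco1` holds both fragments in one new ring of five atoms, made of C2, N7, O5, C8 and C9. To get there, C2-C9 forms and O5-C8 forms, while C9-C8 drops to a single bond and C2-N7 drops to a double bond.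

The forecaster reasoned that the aldehyde group polarises the alkene. It thought that C9 would be the electron-poor end and that C8 would be the richer one. The forecaster mistook C2 for the nucleophilic end of partner A toward such an alkene; in a nitrile oxide that end is the oxygen. From that mistaken premise one would expect the carbon-carbon contact to be the tighter of the two at the saddle point, and the carbon-oxygen contact to be the longer one. For the height of the climb, the forecaster argued that partner A is a reactive species whose bromine should help it meet an electron-poor alkene. It reasoned that partner B would give up conjugation as its double bond is consumed, and that the furyl ring next to C9 should add to the cost. The forecaster concluded that both new contacts would still exceed their final lengths with the ring only partly shaped, so that the transition state should lie about midway between the two ends.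

Now to the optimised saddle point, where the reacting atoms form a ring of five atoms. It is characterised by a single imaginary frequency of 375i cm-1, and along the path the bonds change in one stage. The carbon-carbon contact comes out as a C2-C9 distance of 2.17 Å at the transition state, against a C2-C9 distance of 1.52 Å at the product end of the path. The blind forecast of 2.20 Å for C2-C9 at the transition state was 0.03 Å too long, which counts as a hit. For the carbon-oxygen contact the same structure has an O5-C8 distance of 2.34 Å, to be set beside an O5-C8 distance of 1.45 Å at the product end of the path. On this second length, the blind forecast of 2.45 Å for O5-C8 at the transition state was 0.11 Å too long, which counts as a hit.

The next question is what the climb costs. As a convention, energies are given in electronic energy at ωB97M-V/def2-TZVP//B3LYP-D3(BJ)/def2-SVP in the gas phase, unless something else is named, and a barrier is counted from the complex of the two partners. A decomposition at the geometry's own level assigns an electronic distortion energy of partner A of 17.0 kcal/mol at B3LYP-D3(BJ)/def2-SVP in the gas phase. The other fragment needs an electronic distortion energy of partner B of 4.9 kcal/mol at B3LYP-D3(BJ)/def2-SVP in the gas phase. Against these stands an electronic interaction energy of -16.2 kcal/mol between the two distorted partners at the transition state at B3LYP-D3(BJ)/def2-SVP in the gas phase. Counted from the free molecules, this goes with a barrier in electronic energy above the separated molecules at B3LYP-D3(BJ)/def2-SVP in the gas phase that comes to 5.8 kcal/mol. From the complex, the calculation finds a barrier in electronic energy above the complex of the two partners at ωB97M-V/def2-TZVP//B3LYP-D3(BJ)/def2-SVP in the gas phase that comes to 14.1 kcal/mol. The blind forecast of 13.0 kcal/mol for the barrier in electronic energy above the complex of the two partners at ωB97M-V/def2-TZVP//B3LYP-D3(BJ)/def2-SVP in the gas phase was 1.1 kcal/mol too low, which counts as a hit. Beyond the saddle point the path ends with a -45.1 kcal/mol reaction energy in electronic energy between the minima at the two ends of the path at ωB97M-V/def2-TZVP//B3LYP-D3(BJ)/def2-SVP in the gas phase.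

What remains is how far the bonding has come at the saddle point. Here the bond orders are of Wiberg's kind, in the IAO basis and the charges are IAO charges, at B3LYP-D3(BJ)/def2-SVP. The electronic structure shows C2-C9 with a bond order of 0.31 at the transition state and O5-C8 with a bond order of 0.21. Among the bonds already present it has C9-C8 with a bond order of 1.47, C2-N7 with a bond order of 2.04 and O5-N7 with a bond order of 1.41. Expressed as progress, the two forming bonds have made 27% of their change in bond order on average. As for the place of the saddle point along the path, the blind forecast that the transition state would be central does not hold: the transition state is early.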